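`[CH:6]#[N+:7][O-:9].O=C(C1CC1)[CH:2]=[CH2:1]`

Student: How do these two molecules join into a ring, and how high is the hill they have to cross?

Start with the bonds. Two new bonds are needed: C6-C1 forms and O9-C2 forms. Nothing has to break outright; the multiple bonds inside each molecule give up some of their order instead. In the drawing, C6-N7 is a triple bond at the start and a double bond in the product, and C1-C2 drops to a single bond. To keep the names straight, partner A is `[CH:6]#[N+:7][O-:9]`, which bears C6, N7 and O9, and partner B is `[CH2:1]=[CH:2]C(=O)C1CC1`, which bears C1 and C2. The whole reaction with its labels is `[CH:6]#[N+:7][O-:9].O=C(C1CC1)[CH:2]=[CH2:1]>>O=C(C1CC1)[C@@H:2]1[O:9][N:7]=[CH:6][CH2:1]1`.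

Now look at what sits around the reacting atoms. C1 is an unsubstituted methylene end. C2 carries the carbonyl group, which in turn carries a cyclopropyl ring. On the other molecule, C6 bears only a hydrogen, and O9 bears the formal negative charge beside the positive N7. The reacting atoms C1, C2, O9, N7 and C6 close a ring of five atoms at the transition state, and the calculation has the carbonyl group on C2 s-cis to the C1-C2 double bond there.

The two ends of each molecule differ, which raises the question of how the two new bonds compare at the saddle point. How long is each? The optimised structure has 2.16 Å for C6-C1 and 2.48 Å for O9-C2 at the transition state. In the product these contacts end as a C6-C1 distance of 1.50 Å at the product end of the path and an O9-C2 distance of 1.44 Å.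

How far has the bonding come by then? A word on definitions: the charges are IAO charges and the bond orders are of Wiberg's kind, in the IAO basis, at B3LYP-D3(BJ)/def2-SVP. By that count, C6-C1 has made 32% of its change in bond order at the transition state, and O9-C2 has made 18% of its change in bond order. As for the sequence, along the path C6-C1 changes before O9-C2. Is there a resting point between the two events? In the computed path, along the path the bonds change in one stage. And where between the two ends does the top lie? Here the saddle point is early.

What does it cost to bend each molecule into this shape? Before any energy, the convention: energies are given in electronic energy at ωB97M-V/def2-TZVP//B3LYP-D3(BJ)/def2-SVP in the gas phase, unless something else is named, and a barrier is counted from the complex of the two partners. The split of the energy says that the electronic distortion energy of partner A at B3LYP-D3(BJ)/def2-SVP in the gas phase, 14.6 kcal/mol, is larger than that of partner B, 3.2 kcal/mol.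

Now your second question. The climb comes out as a barrier of 14.7 kcal/mol in electronic energy above the complex of the two partners at ωB97M-V/def2-TZVP//B3LYP-D3(BJ)/def2-SVP in the gas phase. Where does the step end? The calculation gives a reaction energy in electronic energy between the minima at the two ends of the path at ωB97M-V/def2-TZVP//B3LYP-D3(BJ)/def2-SVP in the gas phase that comes to -44.9 kcal/mol.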